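`CCC(C)(C)[C:2]#[CH:5].C[B:8](C)[Cl:7]`

Look at the alkyne end first. C2 carries a quaternary carbon with two methyl groups and an ethyl group on it, and its neighbour C5 carries a hydrogen. On the other molecule, B8 holds two methyl groups and the chlorine Cl7. The step as drawn is `CCC(C)(C)[C:2]#[CH:5].C[B:8](C)[Cl:7]>>CCC(C)(C)/[C:2](=[CH:5]/[Cl:7])[B:8](C)C`. As drawn, from left to right, this step is a haloboration of an alkyne, boron and the halogen adding to one side over four centres. Reading the two sides against each other, C2-B8 forms, C5-Cl7 forms and B8-Cl7 breaks. C2-C5, a triple bond on the left, is a double bond on the right. In the product C2 holds its carbon group and the boron, and C5 holds its hydrogen and the chlorine.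

A synthetic chemist wants one height to plan around, and a single saddle point can be quoted as several heights. How high is this one? Which kind of energy is being quoted? What happens to the figure when the method changes while the structures stay put? And where does the step end up?

Unless something else is named, an energy here is an electronic energy at ωB97M-V/def2-TZVP on geometries from B3LYP-D3(BJ)/def2-SVP in the gas phase and a barrier is counted from the separated molecules. On that footing, the saddle point stands at a 20.1 kcal/mol barrier in electronic energy above the separated molecules at ωB97M-V/def2-TZVP//B3LYP-D3(BJ)/def2-SVP in the gas phase.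

Now walk through the kinds of energy. With zero-point energy included, the step shows a 21.7 kcal/mol barrier in electronic energy with zero-point energy above the separated molecules at ωB97M-V/def2-TZVP//B3LYP-D3(BJ)/def2-SVP in the gas phase. Enthalpy comes next, as a 20.8 kcal/mol barrier in enthalpy above the separated molecules at ωB97M-V/def2-TZVP//B3LYP-D3(BJ)/def2-SVP in the gas phase. Free energy then enters with a 35.5 kcal/mol barrier in free energy (harmonic, 1 atm) above the separated molecules at ωB97M-V/def2-TZVP//B3LYP-D3(BJ)/def2-SVP in the gas phase. Seen as a shift, the barrier, counted from the separated molecules, rises by 15.4 kcal/mol when free energy (harmonic, 1 atm) takes the place of electronic energy at B3LYP-D3(BJ)/def2-SVP in the gas phase.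

The treatment of low modes after Grimme places each vibration's entropy between that of a harmonic oscillator and that of a free rotor, nearer the rotor the softer the vibration, while zero-point energy and enthalpy stay harmonic. Applied here, it brings a 35.6 kcal/mol barrier in free energy (low modes after Grimme, 1 atm) above the separated molecules at ωB97M-V/def2-TZVP//B3LYP-D3(BJ)/def2-SVP in the gas phase. A switch of standard state leaves the saddle point itself untouched and changes the reference. The harmonic treatment then comes to a 33.6 kcal/mol barrier in free energy (harmonic, 1 M) above the separated molecules at ωB97M-V/def2-TZVP//B3LYP-D3(BJ)/def2-SVP in the gas phase. The low-mode treatment comes to a 33.7 kcal/mol barrier in free energy (low modes after Grimme, 1 M) above the separated molecules at ωB97M-V/def2-TZVP//B3LYP-D3(BJ)/def2-SVP in the gas phase.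

Now hold the structures still and change the method alone. One set of structures, the saddle point and the minima on both sides as optimised at B3LYP-D3(BJ)/def2-SVP, gives a barrier in electronic energy above the separated molecules in the gas phase of 17.5 kcal/mol at B3LYP-D3(BJ)/def2-SVP, 16.2 kcal/mol at B3LYP-D3(BJ)/6-31G(d), 22.0 kcal/mol at M06-2X/def2-TZVP, 14.5 kcal/mol at PBE0-D3(BJ)/def2-SVP and 20.1 kcal/mol at ωB97M-V/def2-TZVP. Taken one by one, going from B3LYP-D3(BJ)/def2-SVP to B3LYP-D3(BJ)/6-31G(d)//B3LYP-D3(BJ)/def2-SVP, in electronic energy in the gas phase, lowers the barrier, counted from the separated molecules, by 1.3 kcal/mol. Then, going from B3LYP-D3(BJ)/def2-SVP to M06-2X/def2-TZVP//B3LYP-D3(BJ)/def2-SVP, in electronic energy in the gas phase, raises the barrier, counted from the separated molecules, by 4.5 kcal/mol. Third, going from B3LYP-D3(BJ)/def2-SVP to PBE0-D3(BJ)/def2-SVP//B3LYP-D3(BJ)/def2-SVP, in electronic energy in the gas phase, lowers the barrier, counted from the separated molecules, by 3.0 kcal/mol.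

That leaves the question of where the step leads. The step has a reaction energy of -5.1 kcal/mol in electronic energy between the minima at the two ends of the path at B3LYP-D3(BJ)/def2-SVP in the gas phase. The path ends with a reaction energy of -3.2 kcal/mol in electronic energy between the minima at the two ends of the path at ωB97M-V/def2-TZVP//B3LYP-D3(BJ)/def2-SVP in the gas phase.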